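`CC[C:7]1=[CH:5][S:9][C@H:3]1C>>CC/[C:7]([CH:5]=[S:9])=[CH:3]\C`

`COc1ccc([C:7]2=[CH:5][S:9][C@@H:3]2C)cc1>>COc1ccc(/[C:7]([CH:5]=[S:9])=[CH:3]\C)cc1`

The pair shown is made of two reactions of a single class: each time, from left to right as drawn, a four-electron ring opening of a 2H-thiete.

Common to the two reactions is the ring on the left-hand side: four atoms, three of them carbon and one sulfur, with one carbon-carbon double bond in the ring and a methyl group on the saturated ring carbon. On the right-hand side of each reaction that ring is gone, and an open-chain molecule with two double bonds stands in its place, one between two carbons and one between carbon and sulfur. The bond changes are the same for the ethyl member and the 4-methoxyphenyl member. S9-C3 breaks. S9-C5 rises to a double bond, C7-C3 rises to a double bond, and C5-C7 drops to a single bond. S9 is bonded to C5 alone on the right-hand side, and C3, a stereocentre on the left-hand side, is an alkene carbon there. The one group that is changed stands on C7: an ethyl group in the ethyl member, a 4-methoxyphenyl group in the 4-methoxyphenyl member. On each side of both reactions it sits on an atom whose bonds change, next to C3 and C5. The methoxy group of the 4-methoxyphenyl member lies further off, at the far end of the benzene ring.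

The four reaction energies are computed at B3LYP-D3(BJ)/def2-SVP for the gas phase; either member's reaction energy is a difference between the reactant and the product, each at its lowest located minimum: right-hand side less left-hand side; structures are not part of the comparison: reactants and products are those of B3LYP-D3(BJ)/def2-SVP, and so are the harmonic frequencies; lower means more negative or less positive, and a lower member is named only where the two differ by more than 1.0 kcal/mol; free energy is meant at 298.15 K, with each molecule as an ideal gas at 1 atm.

The ethyl member has a reaction energy of -9.4 kcal/mol in electronic energy, the 4-methoxyphenyl member one of -4.3 kcal/mol; the ethyl member's reaction energy is the lower of the two, by 5.1 kcal/mol.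

The ethyl member's reaction energy in free energy amounts to -10.1 kcal/mol, the 4-methoxyphenyl member's to -5.4 kcal/mol, so that the ethyl member lies 4.7 kcal/mol lower.

Run the 4-methoxyphenyl member's reaction forwards and the ethyl member's backwards, on paper: the energy of that exchange is the 4-methoxyphenyl member's reaction energy less the ethyl member's.

The ethyl member's reaction energy shifts by -0.7 kcal/mol between electronic energy and free energy; the 4-methoxyphenyl member's shifts by -1.1 kcal/mol; with its sign, the difference is +5.1 kcal/mol before and +4.7 kcal/mol after the change, 0.4 kcal/mol apart.

Within the class (87 counted pairs from 82 reactions), the median shift of a reaction energy is 0.7 kcal/mol in size, the median change of a difference 0.3 kcal/mol; eight in ten differences change by 0.7 kcal/mol or less; 64 pairs can be ranked in electronic energy, and in free energy the ranking is unchanged in 63, reversed in none and lost, as too close, in 1; the pairs counted for the class include this pair.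

Looking ahead to the next pair of this class, take the difference as it stands in electronic energy and use that value in free energy: eight pairs out of ten stay within 0.7 kcal/mol; of the 64 ranked pairs the ranking survives in 63; single reaction energies are shifted at least twice as much, 0.7 kcal/mol against 0.3 kcal/mol in the median; the accuracy of the harmonic treatment is not what these counts test.

This pair: a change of 0.4 kcal/mol in the difference, within the 0.7 kcal/mol that covers eight pairs in ten; in electronic energy as in free energy, the lower reaction energy belongs to the ethyl member.

How often such an estimate holds was counted on some computed cases of the class; for further cases it may hold less often.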